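`C[C:6]1=[CH:9][CH2:8][CH2:2][CH2:3][NH:1]1`

Student: If a paper quotes a barrier for this ring cleavage, how much does the number depend on the level it was obtained at?

Tutor: Begin with the ring of atoms in which the bonds change: N1, C6, C9, C8, C2 and C3. In the reactant `C[C:6]1=[CH:9][CH2:8][CH2:2][CH2:3][NH:1]1` these atoms already make up the ring as drawn, with a methyl group on C6 and a hydrogen on N1. Now read the products. Ethene, `[CH2:3]=[CH2:2]`, carries away C2 and C3. The other fragment, `[H]/[N:1]=[C:6](\C)[CH:9]=[CH2:8]`, keeps N1, C6, C9 and C8. For that to happen, C2-C8 breaks and C3-N1 breaks. The remaining four bonds of the ring adjust. C2-C3 rises to a double bond, and C6-N1 rises to a double bond. C6-C9 drops to a single bond, and C9-C8 rises to a double bond. At the saddle point the reacting atoms form a ring of six atoms, and every bond of that ring takes part in the change.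

The saddle point and the minima on both sides of it were optimised at B3LYP-D3(BJ)/def2-SVP, in the gas phase. Every other level is a single point on those structures. That leaves three questions. What does the dispersion term do to the barrier? What does going to each of the other levels do to it? And how high is the barrier at each of them?

Before any energy, the convention: barriers are counted from the minimum at the reactant end of the path; unless something else is named they are given in electronic energy, in the gas phase, at B3LYP-D3(BJ)/def2-SVP.

Take the dispersion term to begin with: at B3LYP-D3(BJ)/def2-SVP, in electronic energy, the D3(BJ) dispersion term lowers the barrier, counted from the minimum at the reactant end of the path, by 1.1 kcal/mol.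

Now turn to the two levels with the other basis set. According to the calculation, going from B3LYP-D3(BJ)/def2-SVP to M06-2X/def2-TZVP//B3LYP-D3(BJ)/def2-SVP, in electronic energy in the gas phase, raises the barrier, counted from the minimum at the reactant end of the path, by 3.7 kcal/mol. For the remaining level, going from B3LYP-D3(BJ)/def2-SVP to ωB97M-V/def2-TZVP//B3LYP-D3(BJ)/def2-SVP, in electronic energy in the gas phase, raises the barrier, counted from the minimum at the reactant end of the path, by 4.3 kcal/mol.

With the shifts told, the barriers themselves can stand side by side, in the same order of levels: keeping the structures of the saddle point and of the minima on both sides as B3LYP-D3(BJ)/def2-SVP gave them, the barrier in electronic energy above the minimum at the reactant end of the path in the gas phase is 59.0 kcal/mol at B3LYP-D3(BJ)/def2-SVP, 60.1 kcal/mol at B3LYP/def2-SVP, 62.7 kcal/mol at M06-2X/def2-TZVP and 63.4 kcal/mol at ωB97M-V/def2-TZVP.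

The reaction energies get a paragraph of their own, since a paper usually quotes them beside the barrier. How do the two fragments lie against the intact ring? The geometry's own level yields a 40.5 kcal/mol reaction energy in electronic energy between the minima at the two ends of the path at B3LYP-D3(BJ)/def2-SVP in the gas phase. With the dispersion term left out, the result is a 37.1 kcal/mol reaction energy in electronic energy between the minima at the two ends of the path at B3LYP/def2-SVP//B3LYP-D3(BJ)/def2-SVP in the gas phase. The next single point returns a 40.4 kcal/mol reaction energy in electronic energy between the minima at the two ends of the path at M06-2X/def2-TZVP//B3LYP-D3(BJ)/def2-SVP in the gas phase. The remaining one has a 39.2 kcal/mol reaction energy in electronic energy between the minima at the two ends of the path at ωB97M-V/def2-TZVP//B3LYP-D3(BJ)/def2-SVP in the gas phase.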